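I read the drawing group by group: `C=CC[N:8]=[N+:1]=[N-:5].FC(F)(F)C[C:2]#[CH:3]>>C=CC[n:8]1[n:1][n:5][cH:3][c:2]1CC(F)(F)F`. N8 carries the allyl group. N1 is the central nitrogen of the azide and N5 its terminal one. C2 carries a methylene, and that methylene carries the trifluoromethyl group. C3 carries the hydrogen of the alkyne end. Two bonds form, N8-C2 and N5-C3. So the nitrogen with the allyl group lands on the carbon with the methylene, and the carbon with the hydrogen closes onto the terminal nitrogen. The product has a ring of five atoms: N8, N1, N5, C3 and C2. The carbon-carbon double bond of the allyl group is drawn alike on both sides, and I leave it out.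

As drawn, from left to right, this step is a 1,3-dipolar cycloaddition of an azide to an alkyne.

Now the calculation. I take the saddle point and the minima on both sides as optimised at B3LYP-D3(BJ)/def2-SVP. Every other level I use is a single point on those structures. What stays open? How high is the barrier at each level? What reaction energy comes with it? By how much does each level shift the barrier away from the geometry's own level?

I fix the terms here: the setting, unless another is named: electronic energy, B3LYP-D3(BJ)/def2-SVP, the gas phase, with a barrier measured from the separated molecules. The calculation gives a barrier of 12.2 kcal/mol in electronic energy above the separated molecules at B3LYP-D3(BJ)/def2-SVP in the gas phase. For the step as a whole I note a -77.6 kcal/mol reaction energy in electronic energy between the separate, relaxed molecules of the two sides at B3LYP-D3(BJ)/def2-SVP in the gas phase.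

I hold the basis set and move to B3LYP/def2-SVP. The saddle point now stands at a barrier of 19.4 kcal/mol in electronic energy above the separated molecules at B3LYP/def2-SVP//B3LYP-D3(BJ)/def2-SVP in the gas phase. The whole step comes to a -70.6 kcal/mol reaction energy in electronic energy between the separate, relaxed molecules of the two sides at B3LYP/def2-SVP//B3LYP-D3(BJ)/def2-SVP in the gas phase. Set against B3LYP-D3(BJ)/def2-SVP, B3LYP/def2-SVP//B3LYP-D3(BJ)/def2-SVP raises the barrier, counted from the separated molecules, by 7.2 kcal/mol; both barriers are in electronic energy in the gas phase.

Next I change the basis set: B3LYP-D3(BJ)/def2-TZVP. This single point yields a barrier of 16.6 kcal/mol in electronic energy above the separated molecules at B3LYP-D3(BJ)/def2-TZVP//B3LYP-D3(BJ)/def2-SVP in the gas phase. For the two ends of the step I write down a -68.4 kcal/mol reaction energy in electronic energy between the separate, relaxed molecules of the two sides at B3LYP-D3(BJ)/def2-TZVP//B3LYP-D3(BJ)/def2-SVP in the gas phase. Set against B3LYP-D3(BJ)/def2-SVP, B3LYP-D3(BJ)/def2-TZVP//B3LYP-D3(BJ)/def2-SVP raises the barrier, counted from the separated molecules, by 4.4 kcal/mol; both barriers are in electronic energy in the gas phase.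

Now a different functional, on the basis set I began with: ωB97X-D/def2-SVP. Its single point yields a barrier of 15.8 kcal/mol in electronic energy above the separated molecules at ωB97X-D/def2-SVP//B3LYP-D3(BJ)/def2-SVP in the gas phase. The whole step comes to a -84.4 kcal/mol reaction energy in electronic energy between the separate, relaxed molecules of the two sides at ωB97X-D/def2-SVP//B3LYP-D3(BJ)/def2-SVP in the gas phase. Set against B3LYP-D3(BJ)/def2-SVP, ωB97X-D/def2-SVP//B3LYP-D3(BJ)/def2-SVP raises the barrier, counted from the separated molecules, by 3.6 kcal/mol; both barriers are in electronic energy in the gas phase.

Last comes that same functional with another basis set, and I read off a barrier of 17.8 kcal/mol in electronic energy above the separated molecules at ωB97X-D/6-311+G(d,p)//B3LYP-D3(BJ)/def2-SVP in the gas phase. For the step as a whole I note a -78.0 kcal/mol reaction energy in electronic energy between the separate, relaxed molecules of the two sides at ωB97X-D/6-311+G(d,p)//B3LYP-D3(BJ)/def2-SVP in the gas phase. Set against B3LYP-D3(BJ)/def2-SVP, ωB97X-D/6-311+G(d,p)//B3LYP-D3(BJ)/def2-SVP raises the barrier, counted from the separated molecules, by 5.6 kcal/mol; both barriers are in electronic energy in the gas phase.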